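The first thought on seeing `C1CC1[C:4]1=[CH:1][C@@H:2]([SiH3:5])[CH:8]=[CH:9]1>>C1CC1[C:4]1=[CH:9][C@H:8]([SiH3:5])[CH:2]=[CH:1]1` went to the silyl group. Both sides show a five-membered ring of C4, C1, C2, C8 and C9, and C4 carries the cyclopropyl group on both sides. On the left the silyl group sits on C2, and on the right it sits on C8, the ring neighbour of C2. The step drawn here, read from left to right, is a [1,5]-sigmatropic shift of a silyl group around a cyclopentadiene ring. As drawn, Si5-C2 breaks and Si5-C8 forms. C2-C1 and C9-C4 each rise to a double bond, while C8-C9 and C4-C1 each drop to a single bond.

The forecaster argued that silicon should be an especially good migrating atom, with long and polarizable bonds to carbon. It reasoned that the empty low-lying orbitals of silicon would let it bridge two carbons at once. The forecaster reasoned that the cyclopropyl group on C4 lay two bonds from both C2 and C8 and would act equally on both sides. The forecaster inferred that reactant and product were the same compound apart from the sense of the stereocentre. The forecaster concluded that the transition state would have to sit midway along the path, with the silicon at equal distances from C2 and C8. The forecaster pictured a bridging silicon over two carbons about a single bond apart. Both partial bonds to silicon would then be stretched to one common length. The forecaster expected a barrier below those of hydrogen or alkyl shifts on the same ring. It assumed that the free-energy correction would add little for an intramolecular rearrangement.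

The calculation takes these questions one at a time, and geometry comes first. The optimised reactant has an Si5-C2 distance of 1.92 Å at the reactant end of the path. The saddle point has a single imaginary frequency of 374i cm-1, and there the same bond shows an Si5-C2 distance of 2.16 Å at the transition state. On this departing bond, the forecast of 2.25 Å for Si5-C2 is 0.09 Å longer than the calculated value and counts as a hit.

The arriving bond is the next question. The path ends with an Si5-C8 distance of 1.92 Å at the product end of the path, and its saddle point has an Si5-C8 distance of 2.15 Å at the transition state. The forecast of 2.25 Å for Si5-C8 is 0.10 Å longer than the calculated value and counts as a hit.

What the electrons do at the saddle point comes next. Here bond orders are Wiberg bond orders in the IAO basis and charges are IAO charges, at B3LYP-D3(BJ)/def2-SVP. The two bonds to silicon show a bond order of 0.44 for Si5-C8 at the transition state and a bond order of 0.43 for Si5-C2. In the ring, the bonds at the two migration termini show a bond order of 1.34 for C2-C1 and a bond order of 1.34 for C8-C9. The two ring bonds at the cyclopropyl-bearing carbon show a bond order of 1.40 for C9-C4 and a bond order of 1.40 for C4-C1.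

How far along the path does that place the saddle point? Si5-C8 has covered 51% of the way to its product bond order, and Si5-C2 has covered 50% of the way to its product bond order. The two forming and breaking bonds have made 51% of their change in bond order on average. The blind forecast that the transition state would be central holds: the saddle point is central. Si5-C8 at the transition state, 2.15 Å, and Si5-C2, 2.16 Å, are about the same. Si5-C8 makes up 49% of the stretching of the two forming and breaking bonds in the imaginary mode, and Si5-C2 makes up 51% of the stretching of the two forming and breaking bonds in the imaginary mode. The path runs in one stage.

The charges at the migrating atom and its two ring carbons complete the account of the structure. The silicon shows 0.65 e on Si5 at the reactant end of the path and 0.67 e on Si5 at the transition state. The departure carbon shows -0.35 e on C2 at the reactant end of the path and -0.24 e on C2 at the transition state. The arrival carbon shows -0.15 e on C8 at the reactant end of the path and -0.24 e on C8 at the transition state.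

The height of the climb is the remaining question. In what follows, barriers are counted from the minimum at the reactant end of the path; unless something else is named they are given in free energy (low modes after Grimme, 1 M), in the gas phase, at ωB97X-D/def2-SVP//B3LYP-D3(BJ)/def2-SVP. The surrounding medium enters through continuum treatments of two solvents. Going from the gas phase to the SMD (solvation model based on density) continuum model of acetonitrile at B3LYP-D3(BJ)/def2-SVP, in electronic energy, moves the barrier, counted from the reactant at its lowest located minimum, by 0.2 kcal/mol, which counts as about the same. Going from the gas phase to the SMD (solvation model based on density) continuum model of toluene at B3LYP-D3(BJ)/def2-SVP, in electronic energy, moves the barrier, counted from the reactant at its lowest located minimum, by 0.0 kcal/mol, which counts as about the same. Across the functionals, the barrier in free energy (low modes after Grimme, 1 M) above the minimum at the reactant end of the path in the gas phase, always with the saddle point and the minima on both sides as optimised at B3LYP-D3(BJ)/def2-SVP, comes to 15.1 kcal/mol at B3LYP-D3(BJ)/def2-SVP, 15.6 kcal/mol at B3LYP/6-31G(d), 12.8 kcal/mol at M06-2X/def2-TZVP, 13.8 kcal/mol at ωB97M-V/def2-TZVP and 15.1 kcal/mol at ωB97X-D/def2-SVP. The blind forecast of 16.0 kcal/mol for the barrier in free energy (low modes after Grimme, 1 M) above the minimum at the reactant end of the path at ωB97X-D/def2-SVP//B3LYP-D3(BJ)/def2-SVP in the gas phase lies 0.9 kcal/mol over the calculated value and counts as a hit.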